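In `COC(=O)[C:1]#[N+:6][N-:5]C.Br[C:9]#[CH:7]>>COC(=O)[c:1]1[n:6][n:5](C)[c:9](Br)[cH:7]1`, which bonds have to be made, what becomes of N6-N5, C1-N6 and C7-C9, and how much room do I leave on the barrier of this step?

As drawn, from left to right, this step is a 1,3-dipolar cycloaddition of a nitrile imine to an alkyne.

Let us take the bonds one at a time, beginning with the two new ones. C1-C7 forms, and it joins the carbon end of the nitrile imine to the alkyne carbon that carries hydrogen. N5-C9 forms, and it joins the nitrogen end of the nitrile imine to the alkyne carbon that carries bromine. The drawing shows nothing coming apart: every atom of both molecules is still present on the right of the arrow. The other three bonds stay in place. C1-N6 is drawn as a triple bond in the nitrile imine, C7-C9 is drawn as a triple bond in the alkyne, and N6-N5 links the two nitrogens on both sides of the arrow.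

Now look at what sits on these atoms. The nitrile imine is a chain of three atoms, C1, N6 and N5. C1 carries the methyl ester group, N6 carries the formal positive charge and has no substituent, and N5 carries the formal negative charge and a methyl group. The alkyne adds two atoms, C7 and C9. At the saddle point the reacting atoms form a ring of five atoms.

The product has a five-membered ring with its two nitrogens adjacent, and its drawing has no formal charges.

Gas phase, electronic energies, barriers from the separated molecules; the geometries come from B3LYP-D3(BJ)/def2-SVP. The barrier of this step: 10.2 kcal/mol at M06-2X/def2-TZVP; 8.4 kcal/mol at ωB97M-V/def2-TZVP; the move, -1.8 kcal/mol. In its class, 103 steps computed alike, the same change comes to -1.5 kcal/mol in the median and to between -2.1 kcal/mol and -1.1 kcal/mol in eight of ten: this step lies inside that span. For a next step of this class computed alike: add the class's median to the barrier at M06-2X/def2-TZVP and allow for 0.6 kcal/mol: so near the sum came to the barrier at ωB97M-V/def2-TZVP in eight of ten or more of these steps. Tried on this step: 8.7 kcal/mol expected, 8.4 kcal/mol found at ωB97M-V/def2-TZVP: off by 0.3 kcal/mol, inside the allowance.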